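`COC(=O)C[N+:9](=[CH2:3])[CH-:5][CH:8]=[C:2](C)[CH3:6]`

The bonds to make and to break are H6-C3 and H6-C6, and you find them in this reaction: `COC(=O)C[N+:9](=[CH2:3])[CH-:5][CH:8]=[C:2](C)[CH3:6]>>COC(=O)C[N:9]([CH3:3])/[CH:5]=[CH:8]\[C:2](C)=[CH2:6]`.

The step drawn here, read from left to right, is a [1,6] shift of hydrogen from a methyl group, cis to the dipole on the far carbon of the vinyl group, to the methylene end of a vinyl azomethine ylide, giving an N-methyl-1-aminodiene.

Which of the two is new, and which is gone? H6-C3 forms on the product side and H6-C6 breaks. Now, what is the molecule on the left? It is the vinyl azomethine ylide `[CH2:3]=[N+:9]([CH-:5][CH:8]=[C:2](C)[CH3:6])CC(=O)OC`, neutral overall, with a formal plus charge on N9 and a formal minus charge on C5. And on the right? It is the aminodiene `C=C(C)/C=C\N(C)CC(=O)OC`, with no formal charge on any atom.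

What becomes of the carbons that trade H6? C3 starts as a methylene carbon with two hydrogens and stands on the right as the N-methyl carbon with three, the former H6 among them. C6 starts as a methyl carbon with three hydrogens, H6 among them, and stands on the right as a terminal methylene carbon with two.

What about the bonds between those carbons? N9-C3 drops to a single bond, and so does C2-C8. C8-C5 rises to a double bond, and C6-C2 rises to a double bond. On the right, N9 and C2 stand cis across C5-C8.

What else sits at the reacting atoms? N9 carries a methylene group bearing a methyl ester, and C2 carries a second methyl group.

A reaction energy here is the product side's energy less the reactant side's, taken between the reactant and the product, each at its lowest located minimum; everything here is at B3LYP-D3(BJ)/def2-SVP in the gas phase, the geometries and harmonic frequencies too; throughout this class one molecule becomes another; free energies are for ideal gases at 298.15 K, each species at 1 atm; the entropy term of a correction is minus that temperature times the change of entropy, so a loss of entropy gives it a plus sign.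

A correction of +3.3 kcal/mol leads from this step's reaction energy of -23.9 kcal/mol in electronic energy to -20.6 kcal/mol in free energy.

Of this correction +0.7 kcal/mol is zero-point energy and thermal enthalpy and +2.6 kcal/mol the entropy term.

Leaving the class aside and counting all 17,607 computed steps in which one molecule becomes another, none larger than 26 non-hydrogen atoms, the corrections have +0.1 kcal/mol as their median, and four in five of them lie from -1.6 kcal/mol to +3.1 kcal/mol; so the rule by the count of molecules reads, for a step of no known class: its electronic reaction energy unchanged, with 3.0 kcal/mol as the margin.

+1.4 kcal/mol is the median correction of 127 counted steps of this one class; four in five of them lie from +0.3 kcal/mol to +2.5 kcal/mol; the step told here stands over that range.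

For a further step of the class: add 1.4 kcal/mol to its electronic reaction energy to obtain the one in free energy; margin 1.1 kcal/mol, and at least four in five of the counted corrections lie that near the median; neither margin says how accurate a reaction energy is at this level: each measures the spread of the correction; this class's margin exceeds half of its median correction (1.1 kcal/mol against 1.4 kcal/mol): four in five counted steps are corrected the same way, by anything from +0.3 kcal/mol to +2.5 kcal/mol, so the class's rule gives the sign rather than the amount.

This step by the count of molecules: -23.9 kcal/mol unchanged, against -20.6 kcal/mol from the calculation, a gap of 3.3 kcal/mol, outside the count's margin of 3.0 kcal/mol.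

Worked with the class's median, -23.9 kcal/mol plus 1.4 kcal/mol comes to -22.5 kcal/mol, which lies 1.9 kcal/mol from the computed -20.6 kcal/mol, outside the class's margin of 1.1 kcal/mol; of the two the class's rule lands nearer.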